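In the structures as drawn, `CO[C:1](=[CH2:4])[O:6][CH2:3][C:7]#[C:2]c1cccnc1>>CO[C:1]([CH2:4][C:2](c1cccnc1)=[C:7]=[CH2:3])=[O:6]`, C1 carries a methoxy group, the oxygen O6 and the terminal methylene C4. O6 is bonded to the methylene C3, C3 is bonded to C7 of the triple bond C7-C2, and C2 bears a pyridyl ring. As drawn, from left to right, this step is a propargyl Claisen-type [3,3]-sigmatropic rearrangement to an allene. Comparing the two sides, C4-C2 forms and O6-C3 breaks. C1-O6 rises to a double bond, C4-C1 drops to a single bond and C3-C7 rises to a double bond, while C7-C2 goes from a triple to a double bond. At the transition state the reacting atoms form a ring of six atoms.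

From the structures alone, the forecaster reasoned that the methoxy group on C1 would push electron density into the double bond and make C4 a better nucleophilic end. It expected the pyridyl ring on C2 to help spread the charge developing at that carbon. Bending the linear propargyl unit toward an allene should cost energy in the transition state. The forecaster judged the barrier as a balance between the methoxy group and that bending cost. For the overall energy, the forecaster reasoned that converting the ketene acetal into an ester carbonyl would be strongly downhill because the new carbon-oxygen double bond would be much stronger than the carbon-carbon double bond it replaced. It expected the allene to eat part of that gain. The forecaster expected the pyridyl ring to recover some of it by conjugating with the allene.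

For the energies of this step, here the level is ωB97M-V/def2-TZVP//B3LYP-D3(BJ)/def2-SVP in the gas phase, energies are told in electronic energy and a barrier is measured from the reactant at its lowest located minimum, save where something else is named. The calculation gives a 26.8 kcal/mol barrier at ωB97M-V/def2-TZVP//B3LYP-D3(BJ)/def2-SVP in the gas phase, in electronic energy, above the reactant at its lowest located minimum. Concerning the height of the saddle point, the blind forecast of 26.0 kcal/mol for the barrier in electronic energy above the reactant at its lowest located minimum at ωB97M-V/def2-TZVP//B3LYP-D3(BJ)/def2-SVP in the gas phase was 0.8 kcal/mol too low, which counts as a hit.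

A second starting point is the minimum at the reactant end of the path. Counted from there, the step has a 23.3 kcal/mol barrier at ωB97M-V/def2-TZVP//B3LYP-D3(BJ)/def2-SVP in the gas phase, in electronic energy, above the minimum at the reactant end of the path.

The method can also be exchanged on fixed structures. With the saddle point and the minima on both sides kept as optimised at B3LYP-D3(BJ)/def2-SVP, the barrier in electronic energy above the reactant at its lowest located minimum in the gas phase comes to 22.3 kcal/mol at B3LYP-D3(BJ)/def2-SVP, 19.6 kcal/mol at B3LYP-D3(BJ)/6-31G(d), 21.3 kcal/mol at B3LYP-D3(BJ)/def2-TZVP, 27.5 kcal/mol at M06-2X/6-311+G(d,p) and 26.8 kcal/mol at ωB97M-V/def2-TZVP. Staying with the same functional, from B3LYP-D3(BJ)/def2-SVP to B3LYP-D3(BJ)/6-31G(d)//B3LYP-D3(BJ)/def2-SVP the barrier, counted from the reactant at its lowest located minimum, falls by 2.7 kcal/mol; both barriers are in electronic energy in the gas phase. On the second basis set of that functional, from B3LYP-D3(BJ)/def2-SVP to B3LYP-D3(BJ)/def2-TZVP//B3LYP-D3(BJ)/def2-SVP the barrier, counted from the reactant at its lowest located minimum, moves by 1.0 kcal/mol: the two values count as about the same; both barriers are in electronic energy in the gas phase. Turning to another functional, from B3LYP-D3(BJ)/def2-SVP to M06-2X/6-311+G(d,p)//B3LYP-D3(BJ)/def2-SVP the barrier, counted from the reactant at its lowest located minimum, rises by 5.2 kcal/mol; both barriers are in electronic energy in the gas phase.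

The step leads to the allene. The path ends with a reaction energy of -40.3 kcal/mol at ωB97M-V/def2-TZVP//B3LYP-D3(BJ)/def2-SVP in the gas phase, in electronic energy, between the minima at the two ends of the path. The geometry's own method has a reaction energy of -41.5 kcal/mol at B3LYP-D3(BJ)/def2-SVP in the gas phase, in electronic energy, between the minima at the two ends of the path. The step also has a reaction energy of -38.2 kcal/mol at ωB97M-V/def2-TZVP//B3LYP-D3(BJ)/def2-SVP in the gas phase, in electronic energy, between the reactant and the product, each at its lowest located minimum. The blind forecast of -16.0 kcal/mol for the reaction energy in electronic energy between the reactant and the product, each at its lowest located minimum at ωB97M-V/def2-TZVP//B3LYP-D3(BJ)/def2-SVP in the gas phase was 22.2 kcal/mol too high.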